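`C/[N+:6]([CH2-:8])=[CH:1]\[C:5](C)=O.Cl[C:4]#[CH:2]`

What does exchanging the acetyl group on C1 for a vinyl group do to the barrier and the transition state of the ring closure with chloroacetylene?

The acetyl member is drawn as `C/[N+:6]([CH2-:8])=[CH:1]\[C:5](C)=O.Cl[C:4]#[CH:2]>>C[N:6]1[CH2:8][C:4](Cl)=[CH:2][C@@H:1]1[C:5](C)=O`, and the vinyl member as `C=C/[CH:1]=[N+:6](\C)[CH2-:8].Cl[C:4]#[CH:2]>>C=C[C@@H:1]1[N:6](C)[CH2:8][C:4](Cl)=[CH:2]1`. In both, N6 bears a methyl group and a formal positive charge, and it stands between C1 and the methylene carbon C8, which bears a formal negative charge. Chloroacetylene has its chlorine on C4 and its hydrogen on C2. The varied group sits directly on C1, an atom that receives a new bond: C1-C2 forms. On the other side of N6, C8-C4 forms, and a five-membered ring closes.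

From the structures, the forecaster reasoned that the carbonyl of the acetyl group would draw charge out of the dipole onto its oxygen. It reasoned that this pull should lower the donor orbital and weaken the match with chloroacetylene. The forecaster expected part of the carbonyl conjugation to be given up on the way to the transition state. The forecaster thought that a vinyl group would extend the conjugation and keep the donor orbital relatively high. The forecaster concluded that the vinyl member would have the lower barrier, and it guessed a size for the gap.

What follows is electronic energy at ωB97M-V/def2-TZVP on geometries from B3LYP-D3(BJ)/def2-SVP in the gas phase, with each barrier counted from the separated molecules, wherever nothing else is named. The blind forecast that the vinyl member would have the lower barrier holds: the barrier in electronic energy above the separated molecules at ωB97M-V/def2-TZVP//B3LYP-D3(BJ)/def2-SVP in the gas phase for the acetyl member, 4.3 kcal/mol, is higher than that for the vinyl member, -0.6 kcal/mol. On the size of the gap, the blind forecast of 2.5 kcal/mol for the gap by which the vinyl member would lie below the other, both barriers taken in electronic energy above the separated molecules at ωB97M-V/def2-TZVP//B3LYP-D3(BJ)/def2-SVP in the gas phase, came out 2.4 kcal/mol too small. From one member to the other, the barrier in electronic energy above the separated molecules at ωB97M-V/def2-TZVP//B3LYP-D3(BJ)/def2-SVP in the gas phase of the vinyl member lies 4.9 kcal/mol below that of the acetyl member.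

What do the two transition states look like? Bond orders are Wiberg bond orders in the IAO basis and charges are IAO charges, at B3LYP-D3(BJ)/def2-SVP. The transition state is early in both members. The bond to ask about now is C1-C2, which forms at the carbon bearing the varied group. Here C1-C2 at the transition state of the acetyl member, 2.58 Å, is shorter than that bond at the transition state of the vinyl member, 2.62 Å. On the far side of the ring stands the second new bond: C8-C4 at the transition state of the acetyl member, 2.34 Å, is shorter than that bond at the transition state of the vinyl member, 2.45 Å. Within the acetyl member, C1-C2 at the transition state of the acetyl member, 2.58 Å, is longer than C8-C4, 2.34 Å. Within the vinyl member, C1-C2 at the transition state of the vinyl member, 2.62 Å, is longer than C8-C4, 2.45 Å, and C8-C4 and C1-C2 are about equally far along at the transition state of the vinyl member.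

For the two carbons flanking N6, the charge on C1 at the transition state of the acetyl member, -0.18 e, is more negative than that at the transition state of the vinyl member, -0.12 e, while the charge on C8 at the transition state of the vinyl member, -0.28 e, is more negative than that at the transition state of the acetyl member, -0.21 e. On the alkyne side, the two members are about the same in the charge on C2 and the charge on C4, all at the transition state.

The products are `CC(=O)[C@H]1C=C(Cl)CN1C` and `C=C[C@H]1C=C(Cl)CN1C`. For these end points, the reaction energy in electronic energy between the separate, relaxed molecules of the two sides at ωB97M-V/def2-TZVP//B3LYP-D3(BJ)/def2-SVP in the gas phase for the vinyl member, -90.6 kcal/mol, is lower than that for the acetyl member, -82.6 kcal/mol. A second pair of barriers comes from the geometry calculation itself: the barrier in electronic energy above the separated molecules at B3LYP-D3(BJ)/def2-SVP in the gas phase for the vinyl member, -2.5 kcal/mol, is lower than that for the acetyl member, 1.5 kcal/mol.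

Does the C8-C4 distance at the transition state go along with the barrier here?

In this pair the lower barrier in electronic energy above the separated molecules at ωB97M-V/def2-TZVP//B3LYP-D3(BJ)/def2-SVP in the gas phase goes with the longer C8-C4 distance at the transition state.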